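`C[SiH:4](C)[O:7]/[CH:1]=[CH:3]\[CH:5]=[N:8]\c1ccc(Br)cc1`

What happens to this silicon shift from oxygen to nitrogen when the group on N8 is cyclopropyl instead of 4-bromophenyl?

Start with the bonds that have to be made and broken: N8-Si4 forms and O7-Si4 breaks, and Si4 moves from one end of the chain to the other. In the same step C5-C3 rises to a double bond, C1-O7 rises to a double bond, N8-C5 drops to a single bond and C3-C1 drops to a single bond.

Here are the two molecules you are comparing: the 4-bromophenyl member starts from `C[SiH:4](C)[O:7]/[CH:1]=[CH:3]\[CH:5]=[N:8]\c1ccc(Br)cc1` and the cyclopropyl member from `C[SiH:4](C)[O:7]/[CH:1]=[CH:3]\[CH:5]=[N:8]\C1CC1`. They differ only in the group on N8. Look at where that group sits: on a reacting atom, the very atom that receives Si4. That gives us some questions to carry along. How high is the barrier in each member? At each transition state, how do N8-Si4 and O7-Si4 stand? What happens to the charges on the reacting atoms, and where does the step end?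

Let us take the barrier, and one convention belongs in front of it: what follows is electronic energy at ωB97M-V/def2-TZVP on geometries from B3LYP-D3(BJ)/def2-SVP in the gas phase wherever nothing else is named, with each barrier counted from the reactant at its lowest located minimum. From the cyclopropyl member to the 4-bromophenyl member the barrier in electronic energy above the reactant at its lowest located minimum at ωB97M-V/def2-TZVP//B3LYP-D3(BJ)/def2-SVP in the gas phase goes down by 1.2 kcal/mol, from 8.0 kcal/mol to 6.8 kcal/mol.

Now walk through each transition state, and judge for yourself how the two compare. For the bonds and charges, bond orders are Wiberg bond orders in the IAO basis and charges are IAO charges, at B3LYP-D3(BJ)/def2-SVP. The changed group stands on N8. Your eye goes to N8-Si4, then to O7-Si4. Set those two bonds against each other: N8-Si4 is further along than O7-Si4 at the transition state of the cyclopropyl member. Next ask how much of their change the two bonds have made in each member. The two forming and breaking bonds have made 44% of their change in bond order on average at the transition state of the cyclopropyl member, and the two forming and breaking bonds have made 49% of their change in bond order on average at the transition state of the 4-bromophenyl member. Where on the path does each saddle point stand? The transition state is central in both members. Now the three atoms that exchange partners, and how evenly the bonds change: the two members are about the same in the charge on N8, the charge on O7, the charge on Si4 and the synchronicity, all at the transition state.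

Then go to the end of the step, where the products `C[SiH](C)N(/C=C\C=O)c1ccc(Br)cc1` and `C[SiH](C)N(/C=C\C=O)C1CC1` stand: the reaction energy in electronic energy between the separate, relaxed molecules of the two sides at ωB97M-V/def2-TZVP//B3LYP-D3(BJ)/def2-SVP in the gas phase for the cyclopropyl member, 2.6 kcal/mol, and that for the 4-bromophenyl member, 2.7 kcal/mol, are about the same. Set one more comparison beside the barrier change we began with: the barrier in electronic energy above the reactant at its lowest located minimum at B3LYP-D3(BJ)/def2-SVP in the gas phase for the 4-bromophenyl member, 7.7 kcal/mol, is higher than that for the cyclopropyl member, 6.0 kcal/mol.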